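Let me start with what the forecaster could see, and what it could not. It had the structures, the bonds that change, the level and the medium in front of it, and it had no number from the calculation. You get that same view now: `CC[C:9](C(=O)OC)=[N+:1]=[N-:6].N#CC[C:7]#[CH:8]>>CC[C@:9]1(C(=O)OC)[N:1]=[N:6][C:7](CC#N)=[CH:8]1`. As drawn, from left to right, this step is a 1,3-dipolar cycloaddition of a diazo compound to an alkyne. Partner A is `CC[C:9](=[N+:1]=[N-:6])C(=O)OC`, which bears N1, N6 and C9, and partner B is `[CH:8]#[C:7]CC#N`, which bears C7 and C8.

Read the drawing with me. In partner A, C9 carries an ethyl group and the ester group and is bonded to N1, and N1 is bonded to the terminal N6. In partner B, the triple bond joins C7 to the terminal carbon C8, and C7 carries the cyanomethyl group. Two bonds form, C9-C8 and N6-C7. The product is a five-membered ring holding two nitrogens. C9-N1 drops to a single bond, and C7 and C8 end up joined by a double bond.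

How high should the barrier be? The forecaster reasoned that the ester group on C9 would withdraw electron density from the dipole. It expected a moderate nucleophile at that end, and it thought the ethyl and ester groups on C9 would push the barrier up. It guessed a figure for the barrier above the complex of the two partners.

And the two new bonds? The forecaster reasoned that C9 would be the nucleophilic end of the dipole. It expected C8 to be the more accessible and more electrophilic end of the alkyne. It expected C9-C8 to be more advanced than N6-C7 at the transition state, and it guessed a length for each bond with N6-C7 noticeably the longer.

Where should the saddle point lie along the path? The forecaster reasoned that ring formation would be strongly exothermic and that the two new bonds would still be long, so it expected an early transition state.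

Now to the calculation, and to the shape of the path. The path has a single stage. At the saddle point the reacting atoms form a ring of five atoms, and the carbonyl group on C9 is s-trans, its oxygen on the side away from the double bond C9-N1.

How long is the carbon-carbon contact? The optimised structure has C9-C8 measuring 2.22 Å at the transition state. The forecast of 2.25 Å for C9-C8 was 0.03 Å too long, which counts as a hit. And the nitrogen-carbon contact? Here the saddle point shows N6-C7 measuring 2.28 Å. The forecast of 2.55 Å for N6-C7 was 0.27 Å too long. In the finished ring you find C9-C8 measuring 1.50 Å at the product end of the path and N6-C7 measuring 1.43 Å.

How far have these bonds come? Charges are IAO charges and bond orders are Wiberg bond orders in the IAO basis, at B3LYP-D3(BJ)/def2-SVP. The bond order of C9-C8 at the transition state, 0.30, and that of N6-C7, 0.26, are about the same. C9-C8 has covered 30% of the way to its product bond order at the transition state, and N6-C7 has covered 24% of the way to its product bond order. The two forming bonds have made 27% of their change in bond order on average, with a synchronicity of 0.89 at the transition state. The bonds that the partners bring with them stand at C9-N1 with a bond order of 1.24 at the transition state, C8-C7 with a bond order of 2.54 and N1-N6 with a bond order of 2.29. The blind forecast that the transition state would be early holds: the transition state is early.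

Does charge pass between the partners? Partner A has given up 0.09 e of charge at the transition state, and partner B has taken up 0.09 e of charge at the transition state. On the frontier orbitals, the gap from the HOMO of partner A to the LUMO of partner B at B3LYP-D3(BJ)/def2-SVP, 6.4 eV, and the gap from the HOMO of partner B to the LUMO of partner A at B3LYP-D3(BJ)/def2-SVP, 6.3 eV, are about the same.

Now you need energies. The setting, unless another is named: electronic energy, ωB97M-V/def2-TZVP//B3LYP-D3(BJ)/def2-SVP, the gas phase, with a barrier measured from the complex of the two partners. What does it cost to bend each partner into its saddle-point shape? The electronic distortion energy of partner B at B3LYP-D3(BJ)/def2-SVP in the gas phase, 9.2 kcal/mol, is smaller than that of partner A, 19.7 kcal/mol. Set against that distortion stands an electronic interaction energy of -17.2 kcal/mol between the two distorted partners at the transition state at B3LYP-D3(BJ)/def2-SVP in the gas phase. The step as a whole has a -47.4 kcal/mol reaction energy between the minima at the two ends of the path, in electronic energy at ωB97M-V/def2-TZVP//B3LYP-D3(BJ)/def2-SVP in the gas phase.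

And the climb itself, how high is it? On the geometries optimised at B3LYP-D3(BJ)/def2-SVP, the saddle point's and those of the minima on both sides, the barrier in electronic energy above the complex of the two partners in the gas phase comes to 19.0 kcal/mol at B3LYP-D3(BJ)/def2-SVP, 20.3 kcal/mol at M06-2X/6-31G(d), 21.4 kcal/mol at ωB97X-D/def2-SVP, 22.6 kcal/mol at ωB97X-D/def2-TZVP and 20.2 kcal/mol at ωB97M-V/def2-TZVP. The blind forecast of 20.5 kcal/mol for the barrier in electronic energy above the complex of the two partners at ωB97M-V/def2-TZVP//B3LYP-D3(BJ)/def2-SVP in the gas phase was 0.3 kcal/mol too high, which counts as a hit.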